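`C[C:3]#[N+:6][N-:2]/[C:4](C)=[N:1]/c1ccccc1`

A methyl group sits on C3, another sits on C4, and a phenyl group sits on N1 in the reaction as drawn: `C[C:3]#[N+:6][N-:2]/[C:4](C)=[N:1]/c1ccccc1>>C[c:3]1[n:6][n:2][c:4](C)[n:1]1-c1ccccc1`. As drawn, from left to right, this step is a ring closure of an N-imidoyl nitrile imine to a 4H-1,2,4-triazole.

The reactant is an open chain. C3 stands at one end of the reacting chain, triply bonded to N6, which bears a formal positive charge. N6 is bonded to N2, which bears a formal negative charge. N2 is bonded to C4, and C4 is doubly bonded to N1, whose other neighbour is the phenyl group. The product is a five-membered ring of three nitrogen atoms and two carbon atoms, and it carries no formal charges. The one new bond is C3-N1, which forms between the two ends of that chain and closes the ring. No bond between two atoms is gone. N2-C4 rises to a double bond, and C4-N1 drops to a single bond. C3-N6 is triple in the reactant and double in the product. The new bond gives C3 and N1 three neighbours each.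

The geometries come from B3LYP-D3(BJ)/def2-SVP and stay the same at both levels; reaction energies are differences between the reactant and the product, each at its lowest located minimum; the energies are electronic, in the gas phase. At M06-2X/def2-TZVP this step's reaction energy is -55.1 kcal/mol; at ωB97M-V/def2-TZVP it is -59.3 kcal/mol; that is a shift of -4.2 kcal/mol. For this class (33 counted steps), the shift has its median at -3.8 kcal/mol; -4.3 kcal/mol to -3.4 kcal/mol holds eight of ten; this step, one of those counted, lies inside that span. As to a further step of the class, the estimate of the reaction energy at ωB97M-V/def2-TZVP is the value at M06-2X/def2-TZVP less 3.8 kcal/mol; the margin is 0.5 kcal/mol, as far as that span reaches from the median; the margin tells how well the one level can stand in for the other in this class, not how accurate either is. For this step the rule yields -55.1 kcal/mol less 3.8 kcal/mol, that is -58.9 kcal/mol, where ωB97M-V/def2-TZVP gives -59.3 kcal/mol; the difference, 0.4 kcal/mol, is inside the margin.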